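`O=[C:1]1[CH:6]=[C:9](C(F)(F)F)[C@@H:3]1C(F)F`

Look with me at the four-membered ring as drawn. C1 carries the carbonyl oxygen and is joined to C6 and C3. C6 carries one hydrogen and shares the ring's carbon-carbon double bond with C9. C9 bears the trifluoromethyl group. C3 closes the ring and bears a hydrogen and the difluoromethyl group.

Here is the step you have to read: `O=[C:1]1[CH:6]=[C:9](C(F)(F)F)[C@@H:3]1C(F)F>>O=[C:1]=[CH:6]/[C:9](C(F)(F)F)=[CH:3]\C(F)F`. The step drawn here, read from left to right, is an electrocyclic ring opening of a cyclobutenone to a vinylketene. What changes between the two sides? C1-C3 breaks. C1-C6 rises to a double bond, and C9-C3 rises to a double bond. C6-C9 drops to a single bond.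

Two questions are open now. How high is the saddle point on this path? And how far does that number differ from one level to another?

The saddle point and the minima on both sides were optimised at B3LYP-D3(BJ)/def2-SVP, and every other level you meet today is a single point on those structures. What follows is electronic energy at B3LYP-D3(BJ)/def2-SVP in the gas phase wherever nothing else is named, with each barrier counted from the minimum at the reactant end of the path. For the first question, the calculation finds a 26.8 kcal/mol barrier in electronic energy above the minimum at the reactant end of the path at B3LYP-D3(BJ)/def2-SVP in the gas phase. Between the two ends, the same path has a reaction energy in electronic energy between the minima at the two ends of the path at B3LYP-D3(BJ)/def2-SVP in the gas phase that comes to -4.8 kcal/mol.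

Now keep the functional and change the basis set. What do you get at B3LYP-D3(BJ)/6-31G(d)? The step has a 27.0 kcal/mol barrier in electronic energy above the minimum at the reactant end of the path at B3LYP-D3(BJ)/6-31G(d)//B3LYP-D3(BJ)/def2-SVP in the gas phase. Its two ends are separated by a reaction energy in electronic energy between the minima at the two ends of the path at B3LYP-D3(BJ)/6-31G(d)//B3LYP-D3(BJ)/def2-SVP in the gas phase that comes to -3.9 kcal/mol. In electronic energy in the gas phase, the change from B3LYP-D3(BJ)/def2-SVP to B3LYP-D3(BJ)/6-31G(d)//B3LYP-D3(BJ)/def2-SVP moves the barrier, counted from the minimum at the reactant end of the path, by 0.2 kcal/mol, which counts as about the same.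

Next, change the functional and return to the original basis set. What stands there? You find a 32.6 kcal/mol barrier in electronic energy above the minimum at the reactant end of the path at ωB97X-D/def2-SVP//B3LYP-D3(BJ)/def2-SVP in the gas phase. Beside it comes a reaction energy in electronic energy between the minima at the two ends of the path at ωB97X-D/def2-SVP//B3LYP-D3(BJ)/def2-SVP in the gas phase that comes to 0.4 kcal/mol. In electronic energy in the gas phase, the change from B3LYP-D3(BJ)/def2-SVP to ωB97X-D/def2-SVP//B3LYP-D3(BJ)/def2-SVP raises the barrier, counted from the minimum at the reactant end of the path, by 5.8 kcal/mol.

Keep that functional and change the basis set once again. What now? The computed step has a 30.7 kcal/mol barrier in electronic energy above the minimum at the reactant end of the path at ωB97X-D/6-311+G(d,p)//B3LYP-D3(BJ)/def2-SVP in the gas phase. For the two ends you have a reaction energy in electronic energy between the minima at the two ends of the path at ωB97X-D/6-311+G(d,p)//B3LYP-D3(BJ)/def2-SVP in the gas phase that comes to -1.7 kcal/mol. In electronic energy in the gas phase, the change from B3LYP-D3(BJ)/def2-SVP to ωB97X-D/6-311+G(d,p)//B3LYP-D3(BJ)/def2-SVP raises the barrier, counted from the minimum at the reactant end of the path, by 3.9 kcal/mol.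

One change remains, a new functional and a new basis set at once. What does it give? Here you read a 28.7 kcal/mol barrier in electronic energy above the minimum at the reactant end of the path at M06-2X/def2-TZVP//B3LYP-D3(BJ)/def2-SVP in the gas phase. The ends of the path come with a reaction energy in electronic energy between the minima at the two ends of the path at M06-2X/def2-TZVP//B3LYP-D3(BJ)/def2-SVP in the gas phase that comes to -5.7 kcal/mol. In electronic energy in the gas phase, the change from B3LYP-D3(BJ)/def2-SVP to M06-2X/def2-TZVP//B3LYP-D3(BJ)/def2-SVP raises the barrier, counted from the minimum at the reactant end of the path, by 1.9 kcal/mol.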